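The opening thought on seeing `[CH2:3]=[NH+:6][CH2-:4].Clc1ccccc1C[C:7]#[CH:1]>>Clc1ccccc1C[C:7]1=[CH:1][CH2:3][NH:6][CH2:4]1` settles on the three-atom chain at the left of the drawing. Its nitrogen N6 carries a positive charge and a hydrogen, with a double bond to C3 and a single bond to C4, and C4 carries a negative charge. The other molecule is a terminal alkyne. C1 is the open end of its triple bond, and C7 bears a methylene group joined to a chlorinated benzene ring. The step drawn here, read from left to right, is a 1,3-dipolar cycloaddition of an azomethine ylide to an alkyne. Partner A is `[CH2:3]=[NH+:6][CH2-:4]`, which bears C3, C4 and N6, and partner B is `[CH:1]#[C:7]Cc1ccccc1Cl`, which bears C1 and C7. The new bonds C3-C1 and C4-C7 form, C1-C7 drops to a double bond, and C3-N6 drops to a single bond. The atoms C7, C1, C3, N6 and C4 make up the five-membered ring of the product. The double bond of that ring lies between C1 and C7, and the methylene group with its chlorinated ring stays on C7.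

The forecaster reasoned that partner A would be an unusually high-energy species with a small frontier-orbital gap to partner B. It reasoned that little reorganisation of partner A should be needed before bonding began, and that the barrier would be low and the transition state early. The forecaster judged that the chlorinated ring and its methylene link would act as a weak perturbation of the triple bond, and it expected no real electronic activation from them. The forecaster assumed that C3 and C4 would be electronically equivalent. It expected C1 to be the more open and slightly more electrophilic end of the triple bond (probably mistaking the polarity, as the terminal carbon of an alkyl-substituted alkyne is usually the more nucleophilic end), and it guessed that C3-C1 would therefore stand shorter than C4-C7 at the transition state. Both distances should stay long in an early transition state, with the geometry of the product ring still distant.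

For the climb to the saddle point, what follows is electronic energy at ωB97M-V/def2-TZVP on geometries from B3LYP-D3(BJ)/def2-SVP in the gas phase, with each barrier counted from the separated molecules, wherever nothing else is named. The calculation gives a barrier of 7.4 kcal/mol above the complex of the two partners, in electronic energy at ωB97M-V/def2-TZVP//B3LYP-D3(BJ)/def2-SVP in the gas phase. Seen from the other starting point, the step costs a barrier of 0.7 kcal/mol above the separated molecules, in electronic energy at ωB97M-V/def2-TZVP//B3LYP-D3(BJ)/def2-SVP in the gas phase. The blind forecast of 9.5 kcal/mol for the barrier in electronic energy above the separated molecules at ωB97M-V/def2-TZVP//B3LYP-D3(BJ)/def2-SVP in the gas phase lies 8.8 kcal/mol over the calculated value. Across the whole step the computed energies come to a -87.9 kcal/mol reaction energy between the separate, relaxed molecules of the two sides, in electronic energy at ωB97M-V/def2-TZVP//B3LYP-D3(BJ)/def2-SVP in the gas phase.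

The frontier orbitals are the next matter. Among them stand the HOMO of partner A at -4.3 eV at B3LYP-D3(BJ)/def2-SVP and the LUMO of partner A at 0.1 eV at B3LYP-D3(BJ)/def2-SVP. Opposite these lie the HOMO of partner B at -6.8 eV at B3LYP-D3(BJ)/def2-SVP and the LUMO of partner B at -0.6 eV at B3LYP-D3(BJ)/def2-SVP. Pairing them across the two molecules, the gap from the HOMO of partner A to the LUMO of partner B at B3LYP-D3(BJ)/def2-SVP, 3.7 eV, is smaller than the gap from the HOMO of partner B to the LUMO of partner A at B3LYP-D3(BJ)/def2-SVP, 6.9 eV. Reaching the saddle point has a price in shape: the electronic distortion energy of partner B at B3LYP-D3(BJ)/def2-SVP in the gas phase, 6.2 kcal/mol, is larger than that of partner A, 4.6 kcal/mol. Against that price stands an electronic interaction energy of -12.2 kcal/mol between the two distorted partners at the transition state at B3LYP-D3(BJ)/def2-SVP in the gas phase.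

The electron distribution comes next, and for it the bond orders are of Wiberg's kind, in the IAO basis and the charges are IAO charges, at B3LYP-D3(BJ)/def2-SVP. At one end of the three-atom chain, the calculation sets a charge of -0.37 e on C3 at the reactant end of the path beside a charge of -0.30 e on C3 at the transition state. The opposite end of the chain has a charge of -0.39 e on C4 at the reactant end of the path beside a charge of -0.31 e on C4 at the transition state. On the open end of the triple bond stand a charge of -0.23 e on C1 at the reactant end of the path and a charge of -0.26 e on C1 at the transition state. Its substituted end has a charge of -0.02 e on C7 at the reactant end of the path and a charge of -0.07 e on C7 at the transition state.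

The geometry of the two new bonds remains. The optimised structure has a C3-C1 distance of 2.51 Å. The forecast of 2.22 Å for C3-C1 is 0.29 Å shorter than the calculated value. The other new bond measures a C4-C7 distance of 2.50 Å. The forecast of 2.36 Å for C4-C7 is 0.14 Å shorter than the calculated value and counts as a hit. The closed ring has a C3-C1 distance of 1.51 Å at the product end of the path and a C4-C7 distance of 1.52 Å.

Bond orders give the same saddle point in electronic terms. The forming bonds carry C3-C1 with a bond order of 0.21 at the transition state and C4-C7 with a bond order of 0.20. The existing bonds include C3-N6 with a bond order of 1.36, C1-C7 with a bond order of 2.65 and N6-C4 with a bond order of 1.36. C3-C1 has made 21% of its change in bond order, and C4-C7 has made 20% of its change in bond order. Along the path C3-C1 and C4-C7 change together, and the path has a single stage. The step has a synchronicity of 0.98 at the transition state. On average the two forming bonds stand at 20% of their change in bond order at the transition state. The blind forecast that the transition state would be early holds: this is an early transition state.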